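Question: for the step `C[C-:7]([CH:8]=[CH2:5])[N+:6](c1cccnc1)=[CH2:2]>>C[C:7]1=[CH:8][CH2:5][CH2:2][N:6]1c1cccnc1`, how far does the barrier differ from one level of theory to another when the saddle point and the minima on both sides stay as optimised at B3LYP-D3(BJ)/def2-SVP?

On the left, N6 bears the formal positive charge, carries a pyridine ring and is double-bonded to the methylene end C2. Next to N6 stands C7 with the formal negative charge. C7 carries a methyl group and a vinyl group, whose inner carbon is C8 and whose methylene end is C5. The two methylene ends, C2 and C5, are linked through N6, C7 and C8. Joining them makes the new bond C2-C5, which closes a five-membered ring of N6, C7, C8, C5 and C2. On the right, both formal charges are gone. C7-C8 rises to a double bond, N6-C2 drops to a single bond, and C8-C5 drops to a single bond.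

As drawn, from left to right, this step is a 1,5-electrocyclisation of a C-vinyl azomethine ylide.

The drawing leaves two questions open. How high is the barrier to closing C2-C5, and how far does each single-point level stand from the level of the structures? What follows is electronic energy at B3LYP-D3(BJ)/def2-SVP in the gas phase, with each barrier counted from the reactant at its lowest located minimum, wherever nothing else is named.

The shifts come before the barriers. The opening case is M06-2X/6-31G(d): from B3LYP-D3(BJ)/def2-SVP to M06-2X/6-31G(d)//B3LYP-D3(BJ)/def2-SVP the barrier, counted from the reactant at its lowest located minimum, falls by 1.6 kcal/mol; both barriers are in electronic energy in the gas phase. Two levels remain, both single points on the structures from B3LYP-D3(BJ)/def2-SVP. For the first of them, from B3LYP-D3(BJ)/def2-SVP to ωB97M-V/def2-TZVP//B3LYP-D3(BJ)/def2-SVP the barrier, counted from the reactant at its lowest located minimum, falls by 1.3 kcal/mol; both barriers are in electronic energy in the gas phase. For the second, from B3LYP-D3(BJ)/def2-SVP to ωB97X-D/6-311+G(d,p)//B3LYP-D3(BJ)/def2-SVP the barrier, counted from the reactant at its lowest located minimum, moves by 0.9 kcal/mol: the two values count as about the same; both barriers are in electronic energy in the gas phase.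

What, then, are the barriers themselves? The calculation gives a barrier of 11.1 kcal/mol in electronic energy above the reactant at its lowest located minimum at B3LYP-D3(BJ)/def2-SVP in the gas phase. The first single-point level has a barrier of 9.5 kcal/mol in electronic energy above the reactant at its lowest located minimum at M06-2X/6-31G(d)//B3LYP-D3(BJ)/def2-SVP in the gas phase. Next in the same order stands a barrier of 9.8 kcal/mol in electronic energy above the reactant at its lowest located minimum at ωB97M-V/def2-TZVP//B3LYP-D3(BJ)/def2-SVP in the gas phase. The list closes with a barrier of 10.2 kcal/mol in electronic energy above the reactant at its lowest located minimum at ωB97X-D/6-311+G(d,p)//B3LYP-D3(BJ)/def2-SVP in the gas phase.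

One more question concerns the two ends of the step: what separates the open ylide from the closed ring? Taking the levels in the same order, the structures yield a reaction energy that comes to -41.9 kcal/mol in electronic energy between the reactant and the product, each at its lowest located minimum at B3LYP-D3(BJ)/def2-SVP in the gas phase. The first single-point level has a reaction energy that comes to -49.8 kcal/mol in electronic energy between the reactant and the product, each at its lowest located minimum at M06-2X/6-31G(d)//B3LYP-D3(BJ)/def2-SVP in the gas phase. Next stands a reaction energy that comes to -47.8 kcal/mol in electronic energy between the reactant and the product, each at its lowest located minimum at ωB97M-V/def2-TZVP//B3LYP-D3(BJ)/def2-SVP in the gas phase. The list closes with a reaction energy that comes to -47.7 kcal/mol in electronic energy between the reactant and the product, each at its lowest located minimum at ωB97X-D/6-311+G(d,p)//B3LYP-D3(BJ)/def2-SVP in the gas phase.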